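The bonds that have to go in `CN(C)C(=O)[C:2]1=[CH:5][C@H:8](C)[S:9](=O)(=O)[CH2:4]1>>CN(C)C(=O)[C:2](/[CH:5]=[CH:8]\C)=[CH2:4].O=[S:9]=O` are C8-S9 and C4-S9: both break, no bond forms between atoms that were apart, and S9 departs with its two oxygens as sulfur dioxide. The reactant is a five-membered ring of one sulfur and four carbons, closed through S9. Going round from S9, C4 is a methylene carbon, C2 and C5 share the ring's one double bond, and C8 is a saturated carbon bearing a methyl group and a hydrogen, drawn with a defined configuration. C2 carries the dimethylamide group, attached through its carbonyl carbon, and C5 carries a hydrogen. In the organic product, C2-C4 rises to a double bond and C8-C5 rises to a double bond, while C5-C2 drops to a single bond. C4 is now a methylene end. C8 has lost its stereocentre and is a double-bond carbon, and the new double bond C8-C5 is drawn in the (Z) form, with the methyl group on C8 and the carbon C2 on the same side.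

Of this reaction's class 35 reactions are computed by us and summarised on a card (the numbers of one class's reactions, counted together); each is, as drawn, a cheletropic loss of sulfur dioxide from a 3-sulfolene to a diene; without exception they start from a 3-sulfolene with a methyl group on a saturated ring carbon and a group on a double-bond carbon; where a reaction has more than one path, the card counts the one that forms the new stereogenic double bond in the (Z) form. The card's reactions differ from one another in the group on the double-bond carbon farther from the methyl group; in all else that is drawn they are alike. The level is ωB97M-V/def2-TZVP//B3LYP-D3(BJ)/def2-SVP in the gas phase, the energies are electronic, and a barrier counts from the minimum at the reactant end of the path. From 36.5 kcal/mol to 39.0 kcal/mol run the middle eight tenths of the card's barriers; the median of all is 37.7 kcal/mol. The card checks itself: one member is left out and estimated by the median of the rest, and so each in turn; the mean miss is 0.9 kcal/mol, and 94% of the members are met within two kcal/mol. The card's estimate for this reaction, made without it, comes to 37.7 kcal/mol. Calculated, this reaction's barrier is 37.6 kcal/mol. That lies inside the span of the card's middle eight tenths. The estimate came out 0.1 kcal/mol too high, a miss smaller than the card's mean error of 0.9 kcal/mol. The two breaking bonds go by length on the card: the shorter of each reaction with the shorter ones, the longer with the longer; at the saddle point, the card has the shorter breaking bond (C4-S9 here) between 2.16 Å and 2.30 Å in eight of ten reactions and estimates 2.24 Å; calculated: 2.31 Å; the card has the longer breaking bond (C8-S9 here) between 2.42 Å and 2.52 Å in eight of ten reactions and estimates 2.47 Å; calculated: 2.42 Å.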